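`CO/[CH:1]=[CH:3]/[CH:2]=[CH:4]/C.FC(F)[CH:9]=[O:8]>>CO[C@H:1]1[CH:3]=[CH:2][C@@H:4](C)[O:8][C@H:9]1C(F)F`

`CC(=O)O/[CH:1]=[CH:3]/[CH:2]=[CH:4]/C.FC(F)[CH:9]=[O:8]>>CC(=O)O[C@@H:1]1[CH:3]=[CH:2][C@H:4](C)[O:8][C@@H:9]1C(F)F`

The two reactions shown share their class: either one, taken from left to right as drawn, is a hetero-Diels-Alder reaction of a diene with a heterodienophile.

One group changes between the two drawings: the methoxy member has a methoxy group on C1, and the acetoxy member has an acetoxy group there. On the left-hand side of each reaction stand two separate molecules. One is an open chain of four carbons in the order C1, C3, C2, C4, with double bonds at C1-C3 and C2-C4 and a methyl group on C4. The other is an aldehyde with a difluoromethyl group on C9 and a double bond at C9-O8. On the right-hand side of each reaction stands one molecule, built on a six-membered ring of C1, C3, C2, C4, O8 and C9. In both reactions, the right-hand side has two new bonds, C1-C9 and C4-O8. C1-C3 drops to a single bond. C2-C4 drops to a single bond. C9-O8 drops to a single bond. C3-C2 rises to a double bond. The changed group is joined to C1 through its oxygen on both sides. It therefore sits directly on an atom whose bonds change: on the left-hand side at the end of the chain, on the right-hand side on a ring carbon next to C9.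

Right-hand side less left-hand side, taken between the separate, relaxed molecules of the two sides: that is either member's reaction energy; neither the kind of energy nor the medium changes: each number is an electronic reaction energy in the gas phase; structures are not part of the comparison: reactants and products are those optimised at B3LYP-D3(BJ)/def2-SVP for both levels; two reaction energies within 1.0 kcal/mol of each other are too close to call; otherwise the more negative one is named as the lower.

At B3LYP-D3(BJ)/def2-SVP, -27.5 kcal/mol is computed as the reaction energy of the methoxy member, -30.4 kcal/mol as that of the acetoxy member; the difference comes to 2.9 kcal/mol, and the lower value belongs to the acetoxy member.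

The methoxy member has a reaction energy of -29.9 kcal/mol at ωB97M-V/def2-TZVP, the acetoxy member one of -30.0 kcal/mol; the two differ by 0.1 kcal/mol: too close to call.

The acetoxy member's reaction energy less the methoxy member's equals the energy of an exchange on paper, in which the acetoxy member's reaction runs forwards and the methoxy member's backwards.

On going from B3LYP-D3(BJ)/def2-SVP to ωB97M-V/def2-TZVP the reaction energy of the methoxy member shifts by -2.4 kcal/mol, the one of the acetoxy member by +0.4 kcal/mol; with its sign, the difference is -2.9 kcal/mol before and -0.1 kcal/mol after the change, 2.8 kcal/mol apart.

From 1,358 reactions of this class 1,499 pairs were formed and counted: a pair's difference changes by a median of 0.5 kcal/mol, against 1.3 kcal/mol for a reaction energy alone, both as sizes; in eight pairs out of ten the change is 1.3 kcal/mol or less; a lower member is named at B3LYP-D3(BJ)/def2-SVP in 1,075 pairs; at ωB97M-V/def2-TZVP that member stays lower in 960, gives way in 2, and the call is too close in 113; this pair was itself counted for the class.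

For a pair of the class that was not counted, the difference at ωB97M-V/def2-TZVP can be put equal to the one at B3LYP-D3(BJ)/def2-SVP, a rule that is off by 1.3 kcal/mol or less eight times out of ten; of the 1,075 ranked pairs the ranking survives in 960; a difference changes by 0.5 kcal/mol in the median, a reaction energy on its own shifts by 1.3 kcal/mol: at least twice as much; the 1.3 kcal/mol reflects how the differences scatter, not how accurate either level is.

Carried over unchanged, this pair's difference would be off by 2.8 kcal/mol, outside the 1.3 kcal/mol allowed; the acetoxy member lies lower at B3LYP-D3(BJ)/def2-SVP, while at ωB97M-V/def2-TZVP no lower member can be named.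

How often such an estimate holds was counted on some computed cases of the class; for further cases it may hold less often.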